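Problem. In `C[C@H:8]([OH:5])[C@H:7](C)[OH:6]>>C[C@@H:8]([OH:6])[C@@H:7](C)[OH:5]` the two hydroxyl groups of a butanediol trade places on neighbouring carbons, and both stereocentres are drawn inverted in the product. How high is the barrier above the reactant, and where between the two sides does the transition state stand? Give the answer in the following convention. Bond orders (Wiberg, IAO basis) and IAO charges are ours, at B3LYP-D3(BJ)/def2-SVP on the geometries of the RGD1 data set. The saddle point and the energies are that set's own: electronic energies at B3LYP-D3/TZVP in the gas phase, each side as the set optimised it. The set assigned the saddle point to this reaction with a trained classifier, and it reports no path followed from it at a DFT level.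

Solution. Read the drawn structures. In the reactant `C[C@H:8]([OH:5])[C@H:7](C)[OH:6]`, O5 is bonded to C8 and O6 to C7; C7 and C8 are bonded to each other, and each carries a methyl group and a hydrogen. In the product `C[C@@H:8]([OH:6])[C@@H:7](C)[OH:5]`, O5 is bonded to C7 and O6 to C8. So C7-O5 and C8-O6 form, while C7-O6 and C8-O5 break. Two bonds form and two break, and nothing else in the skeleton changes. The reacting atoms C7, O5, C8 and O6 make a ring of four atoms at the transition state.

How are the four carbon-oxygen contacts spread out at the saddle point? The optimised structure has lengths of 1.98 Å for C7-O5 and 1.98 Å for C8-O6 and 1.98 Å for C7-O6 and 1.98 Å for C8-O5 at the transition state. What do the bond orders say about the new pair? Here the bond order of C7-O5 at the transition state, 0.37, and that of C8-O6, 0.37, are about the same. For the old pair, the bond order of C7-O6 at the transition state, 0.37, and that of C8-O5, 0.37, are about the same.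

How far has each kind of bond changed? On the forming side, C7-O5 has made 36% of its change in bond order at the transition state; on the breaking side, C7-O6 has made 64% of its change in bond order. Over the whole set, the four forming and breaking bonds have made 50% of their change in bond order on average, and the saddle point is central.

What does the exchange cost? The calculation finds a barrier above the reactant that comes to 77.7 kcal/mol. How do the two sides compare in energy? The computed result is a reaction energy that comes to 0.0 kcal/mol. The way back then shows a 77.7 kcal/mol reverse barrier above the product.

In short: a barrier of 77.7 kcal/mol above the reactant at B3LYP-D3/TZVP; a central transition state.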